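The drawing of this reaction tells which groups sit at the reacting atoms: `C[c:3]1c(=O)o[cH:9][cH:7][cH:5]1.OC[C:2]#[CH:1]>>C[C@@:3]12C(=O)O[C@@H:9]([CH:7]=[CH:5]1)[C:2](CO)=[CH:1]2`. The step drawn here, read from left to right, is a Diels-Alder reaction of a 2-pyrone with an alkyne.

The ring partner is `C[c:3]1[cH:5][cH:7][cH:9]oc1=O`, a six-membered ring of five carbons and one oxygen, with a carbonyl group on the carbon next to that oxygen. The stretch of four ring carbons C3, C5, C7, C9 runs from that carbonyl carbon round to the ring oxygen, and its two ends are the reacting atoms. C3 carries a methyl group and stands next to the carbonyl carbon; it has no hydrogen. C9 carries a hydrogen and stands next to the ring oxygen. C5 and C7, between them, each carry a hydrogen.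

The other partner is `[CH:1]#[C:2]CO`, an alkyne with two different ends. Its terminal carbon, C1, carries a hydrogen. Its inner carbon, C2, carries a hydroxymethyl group, and the hydroxyl group of that substituent stands one carbon away from C2.

Two bonds form, C3-C1 and C9-C2. The drawing pairs the methyl-bearing ring carbon with the hydrogen-bearing alkyne carbon, and the ring carbon next to oxygen with the alkyne carbon that bears the hydroxymethyl group. No bond breaks as drawn: the carbonyl carbon and the ring oxygen stay linked to each other and to C3 and C9. Written with localised bonds, the ring of the pyrone has double bonds at C3-C5 and C7-C9. Each of these drops to a single bond, and C5-C7 rises to a double bond. C1-C2, a triple bond in the alkyne, drops to a double bond.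

The product is `C[C@:3]12[CH:5]=[CH:7][C@H:9](OC1=O)[C:2](CO)=[CH:1]2`, a bicyclic lactone with C3 and C9 as its bridgeheads. Three bridges of two atoms each join them: the carbonyl carbon with the ring oxygen, C5 with C7, and C1 with C2. C3 ends up with four carbon neighbours: the methyl carbon, the carbonyl carbon, C5 and C1. C9 keeps its hydrogen and its ring oxygen and has C7 and C2 as its carbon neighbours. The hydroxymethyl group stays on C2, now a carbon of the new double bond, and C1 keeps its hydrogen.

How far a bond has come means the share that it has made of its change in Wiberg bond order between the path's two ends; energies are electronic, at B3LYP-D3(BJ)/def2-SVP, in the gas phase, counted from the complex of the two partners. The step has a barrier of 32.2 kcal/mol and a reaction energy of -22.9 kcal/mol. The saddle point has C3-C1 at 2.25 Å (bond order 0.32) and C9-C2 at 2.20 Å (bond order 0.34). On the mean the two forming bonds have come 34% of their way at the saddle point; the 375 steps of its class computed alike show a median of 33%, eight of ten between 31% and 34%: this step lies at the upper edge of that span, within a point of its end. Halved at the median of their reaction energies, -32.2 kcal/mol, these steps show a median of 32% at the saddle points of the more downhill half and of 34% in the other half: in this class the bonds have come less far at the saddle points of the more downhill steps; this step is of the less downhill half. Three classes computed alike, in the order of their median reaction energies, each with that median and with the median of how far the bonds have come at its saddle points: 72 steps of the kind a 1,3-dipolar cycloaddition of a nitrile oxide to a thiocarbonyl group: -35.0 kcal/mol, 23%; this step's own class, 375 steps: -32.2 kcal/mol, 33%; 237 steps of the kind a loss of carbon dioxide from a 1,3,4-oxathiazol-2-one to a nitrile sulfide: +8.3 kcal/mol, 62%. On a next step of this step's class allow for 2 points to either side of the class's median: eight of ten or more of its steps lie within that; less far the more downhill that next step is. At the more reliable ωB97M-V/def2-TZVP the median reaction energy for the 1,3-dipolar cycloaddition of a nitrile oxide to a thiocarbonyl group would be about -45 kcal/mol in place of -35.0 kcal/mol. At ωB97M-V/def2-TZVP the median reaction energy for the loss of carbon dioxide from a 1,3,4-oxathiazol-2-one to a nitrile sulfide would be about +17 kcal/mol in place of +8.3 kcal/mol.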